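`c1csc([C:4]#[N+:5][O-:7])c1.CC(=O)[C:2](C)=[CH2:6]`

Two new bonds have to be made, C4-C2 and O7-C6, in `c1csc([C:4]#[N+:5][O-:7])c1.CC(=O)[C:2](C)=[CH2:6]>>CC(=O)[C@:2]1(C)[C:4](c2cccs2)=[N:5][O:7][CH2:6]1`. Nothing is cut outright: C2-C6 drops to a single bond, and C4-N5 is drawn triple on the left and double on the right. The thiophene ring stands on C4, C2 carries a methyl group and the ketone's carbonyl group, and C6 is the methylene end. The step drawn here, read from left to right, is a 1,3-dipolar cycloaddition of a nitrile oxide to an alkene. In the transition state the reacting atoms form a ring of five atoms, and the carbonyl group on C2 is s-trans, with its oxygen on the side of its bond to C2 away from the double bond C2-C6.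

Anyone planning this step wants one number for how hard it is. How high is the barrier, and which figure deserves that name? Does the figure move when the energy is counted another way? Does it move with the place where the count starts?

What follows is electronic energy at ωB97M-V/def2-TZVP on geometries from B3LYP-D3(BJ)/def2-SVP in the gas phase, with each barrier counted from the separated molecules, wherever nothing else is named. The plain figure for this saddle point is a 10.5 kcal/mol barrier above the separated molecules, in electronic energy at ωB97M-V/def2-TZVP//B3LYP-D3(BJ)/def2-SVP in the gas phase. Vibrations are the next thing to bring in, and with them the step shows an 11.4 kcal/mol barrier above the separated molecules, in electronic energy with zero-point energy at ωB97M-V/def2-TZVP//B3LYP-D3(BJ)/def2-SVP in the gas phase. Next in line stands a 10.9 kcal/mol barrier above the separated molecules, in enthalpy at ωB97M-V/def2-TZVP//B3LYP-D3(BJ)/def2-SVP in the gas phase. What does free energy do to the count? Here the step carries a 24.6 kcal/mol barrier above the separated molecules, in free energy (harmonic, 1 atm) at ωB97M-V/def2-TZVP//B3LYP-D3(BJ)/def2-SVP in the gas phase. Going from electronic energy to free energy (harmonic, 1 atm) at B3LYP-D3(BJ)/def2-SVP in the gas phase raises the barrier, counted from the separated molecules, by 14.1 kcal/mol. The low modes get their own treatment in the next figure, a 25.4 kcal/mol barrier above the separated molecules, in free energy (low modes after Grimme, 1 atm) at ωB97M-V/def2-TZVP//B3LYP-D3(BJ)/def2-SVP in the gas phase.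

The standard state fixes the pressure or concentration at which each molecule is counted in a free energy, and for a dissolved species that is a set concentration. With that change of footing the step shows a 22.8 kcal/mol barrier above the separated molecules, in free energy (harmonic, 1 M) at ωB97M-V/def2-TZVP//B3LYP-D3(BJ)/def2-SVP in the gas phase. The same change with the low modes treated apart brings a 23.5 kcal/mol barrier above the separated molecules, in free energy (low modes after Grimme, 1 M) at ωB97M-V/def2-TZVP//B3LYP-D3(BJ)/def2-SVP in the gas phase.

All of these count from the separated molecules. The path also has a minimum at its reactant end, the complex of the two partners. Counted from there, the saddle point stands at an 18.2 kcal/mol barrier above the complex of the two partners, in electronic energy at ωB97M-V/def2-TZVP//B3LYP-D3(BJ)/def2-SVP in the gas phase. The free-energy count from that start comes to a 20.4 kcal/mol barrier above the complex of the two partners, in free energy (harmonic, 1 atm) at ωB97M-V/def2-TZVP//B3LYP-D3(BJ)/def2-SVP in the gas phase. How far apart do the two zeros lie at the level of the geometries?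

Counted from the complex of the two partners the barrier in electronic energy at B3LYP-D3(BJ)/def2-SVP in the gas phase is 10.3 kcal/mol higher than counted from the separated molecules. The depth of the complex is no sharp number here: in a double-zeta basis close partners borrow each other's basis functions, and that lowers both the complex and the transition state by a few kcal/mol against the separated molecules.

Where does the step lead? The product `CC(=O)[C@@:2]1(C)[CH2:6][O:7][N:5]=[C:4]1c1cccs1` holds a ring of C2, C4, N5, O7 and C6, five atoms in all. The path shows a -29.1 kcal/mol reaction energy between the minima at the two ends of the path, in electronic energy at B3LYP-D3(BJ)/def2-SVP in the gas phase. The step has a -39.2 kcal/mol reaction energy between the minima at the two ends of the path, in electronic energy at ωB97M-V/def2-TZVP//B3LYP-D3(BJ)/def2-SVP in the gas phase.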